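A synthetic chemist starts with the drawing: `N#CC[N:1]=[N+:4]=[N-:2].O=[N+]([O-])c1cccc([C:5]#[CH:7])c1>>N#CC[n:1]1[n:4][n:2][c:5](-c2cccc([N+](=O)[O-])c2)[cH:7]1`. In the azide, N1 carries a methylene group, and that methylene carries a cyano group. N4 stands in the middle of the nitrogen chain and N2 at its free end. In the alkyne, C7 carries a single hydrogen, while C5 carries a benzene ring that also bears a nitro group. Two bonds form, N1-C7 and N2-C5. The product as drawn holds a five-membered ring with three nitrogens in it.

As drawn, from left to right, this step is a 1,3-dipolar cycloaddition of an azide to an alkyne.

How high is the climb to the saddle point of this step? And how far does that figure move with the kind of energy, the method and the medium?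

What follows is electronic energy at ωB97M-V/def2-TZVP on geometries from B3LYP-D3(BJ)/def2-SVP in the gas phase, with each barrier counted from the separated molecules, wherever nothing else is named. On that footing the calculation finds a 19.3 kcal/mol barrier in electronic energy above the separated molecules at ωB97M-V/def2-TZVP//B3LYP-D3(BJ)/def2-SVP in the gas phase.

Zero-point energy is the first correction, and it gives a 19.9 kcal/mol barrier in electronic energy with zero-point energy above the separated molecules at ωB97M-V/def2-TZVP//B3LYP-D3(BJ)/def2-SVP in the gas phase. Enthalpy comes next, with a 19.6 kcal/mol barrier in enthalpy above the separated molecules at ωB97M-V/def2-TZVP//B3LYP-D3(BJ)/def2-SVP in the gas phase.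

The free energy of activation is the difference in free energy between the saddle point and the separated starting molecules, the quantity that enters the rate of a step. Here the computed figure is a 31.7 kcal/mol barrier in free energy (harmonic, 1 atm) above the separated molecules at ωB97M-V/def2-TZVP//B3LYP-D3(BJ)/def2-SVP in the gas phase. A different handling of the low modes gives a 33.3 kcal/mol barrier in free energy (low modes after Grimme, 1 atm) above the separated molecules at ωB97M-V/def2-TZVP//B3LYP-D3(BJ)/def2-SVP in the gas phase. A change of standard state gives a 29.8 kcal/mol barrier in free energy (harmonic, 1 M) above the separated molecules at ωB97M-V/def2-TZVP//B3LYP-D3(BJ)/def2-SVP in the gas phase. The same change on the other handling gives a 31.4 kcal/mol barrier in free energy (low modes after Grimme, 1 M) above the separated molecules at ωB97M-V/def2-TZVP//B3LYP-D3(BJ)/def2-SVP in the gas phase.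

Now hold the geometries still and change the method. The barrier in electronic energy above the separated molecules in the gas phase, always with the saddle point and the minima on both sides as optimised at B3LYP-D3(BJ)/def2-SVP, comes to 13.8 kcal/mol at B3LYP-D3(BJ)/def2-SVP, 18.4 kcal/mol at B3LYP/6-31G(d), 12.8 kcal/mol at B3LYP-D3(BJ)/6-31G(d), 16.7 kcal/mol at PBE0-D3(BJ)/def2-TZVP and 19.3 kcal/mol at ωB97M-V/def2-TZVP. Two of these methods can be set against the one that made the geometries. From B3LYP-D3(BJ)/def2-SVP to B3LYP/6-31G(d)//B3LYP-D3(BJ)/def2-SVP the barrier, counted from the separated molecules, rises by 4.6 kcal/mol; both barriers are in electronic energy in the gas phase. From B3LYP-D3(BJ)/def2-SVP to PBE0-D3(BJ)/def2-TZVP//B3LYP-D3(BJ)/def2-SVP the barrier, counted from the separated molecules, rises by 2.9 kcal/mol; both barriers are in electronic energy in the gas phase.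

Solvent comes last, as two continuum models for each of two solvents. For the first solvent, going from the gas phase to a conductor-like polarizable continuum model of acetonitrile at B3LYP-D3(BJ)/def2-SVP, in electronic energy, raises the barrier, counted from the separated molecules, by 1.4 kcal/mol, and going from the gas phase to the SMD (solvation model based on density) continuum model of acetonitrile at B3LYP-D3(BJ)/def2-SVP, in electronic energy, moves the barrier, counted from the separated molecules, by 0.2 kcal/mol: the two values count as about the same. For the second, going from the gas phase to a conductor-like polarizable continuum model of toluene at B3LYP-D3(BJ)/def2-SVP, in electronic energy, moves the barrier, counted from the separated molecules, by 0.9 kcal/mol: the two values count as about the same, and going from the gas phase to the SMD (solvation model based on density) continuum model of toluene at B3LYP-D3(BJ)/def2-SVP, in electronic energy, moves the barrier, counted from the separated molecules, by 0.5 kcal/mol: the two values count as about the same.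

That leaves where the step leads, the ring as drawn. The step has a -69.1 kcal/mol reaction energy in electronic energy between the minima at the two ends of the path at B3LYP-D3(BJ)/def2-SVP in the gas phase. It ends with a -70.0 kcal/mol reaction energy in electronic energy between the minima at the two ends of the path at ωB97M-V/def2-TZVP//B3LYP-D3(BJ)/def2-SVP in the gas phase.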